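I have `C[C@@H:8]1[O:3][CH:1]=[C:5]1c1ncco1>>C/[CH:8]=[C:5](/c1ncco1)[CH:1]=[O:3]` in front of me: what has to happen to the bonds, and how high is the barrier?

Start with the bonds, one at a time. O3-C8 breaks, and it is the one bond lost outright. O3-C1 rises to a double bond. C5-C8 rises to a double bond. C1-C5 drops to a single bond. Nothing forms between atoms that were apart in the reactant, so this is a ring opening and the atoms keep their neighbours along the chain.

Now read the reactant slowly. C8, O3, C1 and C5 make a four-membered ring. C8 carries a methyl group and a hydrogen, and it is a stereocentre. C1 carries a hydrogen and is joined to O3 on one side and, by the ring's double bond, to C5 on the other. C5 carries an oxazole ring, attached through the carbon between that ring's nitrogen and oxygen.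

Then read the product the same way. The chain runs from the methyl group through C8 and C5 to C1, and C1 with O3 is now an aldehyde group. C8 is a doubly bonded carbon with one hydrogen, and its stereocentre is gone. As drawn, the methyl group and C1 stand on the same side of the double bond between C8 and C5. The oxazole ring is the same on both sides of the arrow, and neither structure bears a formal charge.

As bookkeeping, two electron pairs change places. The pair of the double bond between C1 and C5 ends up between C5 and C8, and the pair between O3 and C8 ends up between O3 and C1. That is the whole change from the closed ring to the open chain.

Each number in a solvent rests on single points at the gas-phase geometries, in electronic energy at B3LYP-D3(BJ)/def2-SVP, and is set against the gas phase; the barrier is counted from the minimum at the reactant end of the path; up to 0.5 kcal/mol counts as about the same.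

The calculation gives this ring opening a barrier of 27.3 kcal/mol in the gas phase.

With the conductor-like model, acetonitrile lowers the barrier by 1.7 kcal/mol; toluene lowers it by 0.9 kcal/mol.

With SMD, acetonitrile lowers the barrier by 1.7 kcal/mol; toluene lowers it by 0.8 kcal/mol.

The conductor-like model and SMD lie within 0.5 kcal/mol of each other in the barrier, for each solvent.

By charge is meant the IAO charge.

The labelled atoms are C1, O3, C5 and C8, the ring atoms of the drawn reactant, and at them O3-C8 breaks, O3-C1 rises to a double bond, C5-C8 rises to a double bond and C1-C5 drops to a single bond.

At the transition state the labelled atoms bear 0.18 e more charge, signs aside, than at the reactant end of the path.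

Of every 100 steps computed alike whose labelled atoms bear over 0.10 e more charge, signs aside, at the transition state, acetonitrile in the conductor-like model lowers the barrier in 64, leaves it about the same in 20 and raises it in 16: this step is one of the 64 with the lower barrier; in SMD acetonitrile lowers this step's barrier.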